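`O=S(=O)(c1ccccc1)[N:7]=[N+:6]=[N-:1].C/[CH:4]=[CH:5]\CC#N>>C[C@@H:4]1[N:1]=[N:6][N:7](S(=O)(=O)c2ccccc2)[C@@H:5]1CC#N`

`O=S(=O)(c1ccccc1)[N:7]=[N+:6]=[N-:1].C/[CH:4]=[CH:5]\[N+](=O)[O-]>>C[C@H:4]1[N:1]=[N:6][N:7](S(=O)(=O)c2ccccc2)[C@H:5]1[N+](=O)[O-]`

Read from left to right, both reactions drawn here are of one class: each is a 1,3-dipolar cycloaddition of an azide to an alkene.

I start with what both reactions share: the same azide, benzenesulfonyl azide. Its three nitrogens run in a chain, with N7 on the sulfur of the phenylsulfonyl group, N6 in the middle carrying the formal plus charge and N1 at the free end carrying the formal minus charge. The other partner in each case is an alkene with a double bond between C4 and C5, and C4 carries a methyl group. In both the cyanomethyl member and the nitro member, the azide adds across that double bond through its two end nitrogens. N7-C5 forms and N1-C4 forms, and no bond is drawn as breaking outright. C5-C4 drops to a single bond, and N7-N6 drops to a single bond. The one change is the group on C5. In the cyanomethyl member it is a methylene carrying a cyano group; in the nitro member it is a nitro group joined to C5 through its nitrogen. Either way the group sits directly on a reacting atom, one that gains a bond to N7. Each product is a ring of five atoms, N1, N6, N7, C5 and C4, with a double bond between N1 and N6.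

Each structure is the one optimised at B3LYP-D3(BJ)/def2-SVP, whatever the level of its energy; which barrier is the lower is said only for gaps over 1.0 kcal/mol; all barriers here are electronic energies in the gas phase; for either member a barrier is the height above the separated molecules.

For the cyanomethyl member the barrier at B3LYP/def2-SVP is 21.0 kcal/mol, for the nitro member it is 23.7 kcal/mol; between the two lies a gap of 2.7 kcal/mol, the cyanomethyl member being the lower.

At B3LYP-D3(BJ)/def2-SVP one finds a barrier of 9.9 kcal/mol for the cyanomethyl member and of 14.1 kcal/mol for the nitro member; the cyanomethyl member's is the lower by 4.2 kcal/mol.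

With the change of level the cyanomethyl member's barrier moves by -11.1 kcal/mol and the nitro member's by -9.6 kcal/mol; the gap, the nitro member's barrier less the cyanomethyl member's, goes from +2.7 kcal/mol to +4.2 kcal/mol: a move of 1.5 kcal/mol.

Taking the counted pairs of the class together, 490 pairs of 505 reactions, the same change of level moves a barrier by 7.5 kcal/mol in the median and a pair's gap by 0.6 kcal/mol, sizes without sign; eight of ten gaps move by 1.3 kcal/mol or less; among the 267 pairs with a called gap at B3LYP/def2-SVP the order is the same at B3LYP-D3(BJ)/def2-SVP for 218, the other way round for 1 and too close to call for 48; this pair is one of those counted.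

Turning to a further pair of the class, what the gap is at B3LYP/def2-SVP serves as the estimate at B3LYP-D3(BJ)/def2-SVP, and eight of ten stay within 1.3 kcal/mol of that; against a gap's 0.6 kcal/mol, a barrier's own median move is 7.5 kcal/mol: twice as much or more; these numbers leave aside how near either level comes to the truth.

This pair's gap moves by 1.5 kcal/mol, beyond the allowance of 1.3 kcal/mol; the cyanomethyl member has the lower barrier at B3LYP/def2-SVP and at B3LYP-D3(BJ)/def2-SVP alike: the order holds.

How often such an estimate holds was counted on some computed cases of the class; for further cases it may hold less often.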